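Which atoms make up the ring in which the bonds change? The reaction as drawn is `C/[CH:3]=[C:2](/C)N.C[CH2:7][C:4](=O)O>>C[CH:3]([C:4](=O)O)[C:2](C)(N)[CH2:7]C`, and at the saddle point the reacting atoms C2, C3, C4 and C7 form a ring of four atoms. The steps of one class all share one pattern of changing bonds between the same elements; in this step two carbon-carbon bonds form, a carbon-carbon bond breaks and a carbon-carbon double bond becomes a single bond; the members are steps that start from two molecules, taken from a public data set and computed anew. In the steps of one class the same bonds change and the same ones share an atom; the members have at most 10 non-hydrogen atoms.

What is the first molecule? It is an enamine, an open chain of four carbons with a double bond between C2 and C3. C2 carries an amino group and a methyl group. C3 carries a methyl group and one hydrogen.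

What is the second molecule? It is propanoic acid. C4 is the carboxyl carbon, with its carbonyl oxygen and its hydroxyl group. C7 is the methylene carbon bonded to it, and it bears the methyl group that ends the chain.

Which bonds of the two molecules lie in the ring at the saddle point? These are the C2-C3 double bond of the enamine and the C7-C4 single bond of the acid.

Which atoms join? C7 bonds to C2, and C7-C2 is a new bond. C4 bonds to C3, and C4-C3 is a new bond. In the same step C7-C4 breaks and C2-C3 drops to a single bond.

What is new in the product? It is an amino acid whose main chain runs through C4, C3, C2 and C7 and ends in the methyl group of the acid. C2 now bears the amino group, a methyl group and the ethyl group attached through C7. C3 bears the carboxyl group, a methyl group and one hydrogen.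

The two barriers are taken from the separated molecules; one level serves throughout, B3LYP-D3(BJ)/def2-SVP in the gas phase, for geometries and harmonic frequencies too; in this class two molecules meet at the saddle point. A barrier with zero-point energy is the electronic barrier plus the change in the energy that vibrations retain at absolute zero. This step's barrier is 57.1 kcal/mol in electronic energy and 57.9 kcal/mol with zero-point energy: a correction of +0.8 kcal/mol. The class is counted over 186 steps: their median correction is +0.9 kcal/mol, and four in five of them fall between +0.1 kcal/mol and +1.5 kcal/mol; the step told here lies inside that range. For a further step of the class: its electronic barrier plus 0.9 kcal/mol, margin 0.8 kcal/mol: enough in at least four of five counted steps. Here: 58.0 kcal/mol by the sum, 57.9 kcal/mol by the calculation: 0.1 kcal/mol apart, inside the margin.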